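Looking at `CC(C)Oc1ccc[c:5]([N+:1]#[C-:6])c1>>CC(C)Oc1ccc[c:5]([C:6]#[N:1])c1`, the forecaster pictured a shift in which the aryl carbon C5 would bridge N1 and C6. The step drawn here, read from left to right, is a rearrangement of an isocyanide to a nitrile. On the left, the ring carbon C5 carries N1, and N1 is triply bonded to the terminal atom C6, with a formal positive charge on N1 and a formal negative charge on C6. On the right, C6 stands between C5 and N1, and N1 is the terminal atom with neither formal charge left. The ring and the isopropoxy group appear unchanged on both sides, and the ring carbon bearing the oxygen stands meta to C5. Two bonds change: C5-N1 breaks and C5-C6 forms.

The forecaster reasoned that the climb would be paid for in two ways. It reasoned that C5 would have to come partly away from N1 while only weakly bonded to C6. It also thought that the triple bond would have to bend considerably. The forecaster argued that the ring could share some of its density with the bridging fragment, and it expected the aryl group to migrate more easily than an alkyl group would. The forecaster judged that the isopropoxy group would give C5 no direct donation from its meta position, and it expected only a small mildly withdrawing influence on the barrier. The forecaster concluded that the barrier should lie close to that of the parent ring without the substituent.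

For the geometry, the forecaster pictured a bridged saddle point with C5-C6 still long and C5-N1 clearly stretched. The forecaster assumed that the nitrile would be far more stable than the isocyanide, and it inferred that the transition state would resemble the reactant. It allowed that the bridging might make the bonding look fairly central, but its final word was that the transition state would be early.

Energies need a convention before any height can be stated: what follows is electronic energy at ωB97M-V/def2-TZVP on geometries from B3LYP-D3(BJ)/def2-SVP in the gas phase wherever nothing else is named, with each barrier counted from the minimum at the reactant end of the path. For the overall change, the calculation gives a reaction energy of -19.7 kcal/mol in electronic energy between the minima at the two ends of the path at ωB97M-V/def2-TZVP//B3LYP-D3(BJ)/def2-SVP in the gas phase. The climb itself comes next, and five methods can be set side by side on one geometry. The barrier in electronic energy above the minimum at the reactant end of the path in the gas phase, always with the saddle point and the minima on both sides as optimised at B3LYP-D3(BJ)/def2-SVP, comes to 42.1 kcal/mol at B3LYP-D3(BJ)/def2-SVP, 37.4 kcal/mol at M06-2X/6-311+G(d,p), 38.4 kcal/mol at M06-2X/6-31G(d), 37.9 kcal/mol at PBE0-D3(BJ)/def2-TZVP and 37.2 kcal/mol at ωB97M-V/def2-TZVP. The blind forecast of 37.0 kcal/mol for the barrier in electronic energy above the minimum at the reactant end of the path at ωB97M-V/def2-TZVP//B3LYP-D3(BJ)/def2-SVP in the gas phase was 0.2 kcal/mol too low, which counts as a hit.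

Two continuum treatments of surrounding solvent widen the comparison. Going from the gas phase to the SMD (solvation model based on density) continuum model of acetonitrile at B3LYP-D3(BJ)/def2-SVP, in electronic energy, moves the barrier, counted from the reactant at its lowest located minimum, by 0.6 kcal/mol, which counts as about the same. Going from the gas phase to the SMD (solvation model based on density) continuum model of toluene at B3LYP-D3(BJ)/def2-SVP, in electronic energy, moves the barrier, counted from the reactant at its lowest located minimum, by 0.3 kcal/mol, which counts as about the same.

The geometry of the shift is the next question, and the bond being given up is a natural place to start. For that bond, the optimised structures have a C5-N1 distance of 1.38 Å at the reactant end of the path and a C5-N1 distance of 1.79 Å at the transition state. The forecast of 1.74 Å for C5-N1 was 0.05 Å too short, which counts as a hit. On the new bond, the computed lengths are a C5-C6 distance of 1.44 Å at the product end of the path and a C5-C6 distance of 1.64 Å at the transition state. The forecast of 1.88 Å for C5-C6 was 0.24 Å too long.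

Lengths alone leave open how far the electrons have moved, so the analysis turns to bond orders and charges. The bond orders are of Wiberg's kind, in the IAO basis and the charges are IAO charges, at B3LYP-D3(BJ)/def2-SVP. Among the charges, the calculation shows C5 with a charge of 0.10 e at the reactant end of the path and C5 with a charge of 0.11 e at the transition state. Beside these stand N1 with a charge of -0.10 e at the reactant end of the path and N1 with a charge of -0.17 e at the transition state. The third atom of the shifting unit has C6 with a charge of -0.08 e at the reactant end of the path and C6 with a charge of -0.07 e at the transition state.

Along the path the bonds change in one stage. At the saddle point of that path, the two bonds are described by a C5-C6 bond order of 0.69 at the transition state and a C5-N1 bond order of 0.44. C5-C6 stands at 62% of its change in bond order, and C5-N1 stands at 60% of its change in bond order. The two forming and breaking bonds have made 61% of their change in bond order on average. The blind forecast that the transition state would be early does not hold: this is a late transition state.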